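Let us put the two molecules on the board and read them before anything else. One partner is `COC(=O)[N-:4][N+:3](C)=[CH2:6]`. Its reacting atoms are C6, N3 and N4. C6 is a methylene end, drawn with a double bond to N3. N3 carries the formal positive charge and a methyl group. N4 carries the formal negative charge and sits next to the carbonyl carbon of a methyl carbamate group. The other partner is `[CH2:1]=[CH2:8]`, ethylene, with nothing but hydrogen on C1 and C8.

What has to happen to reach `COC(=O)[N:4]1[N:3](C)[CH2:6][CH2:1][CH2:8]1`? C6-C1 forms and N4-C8 forms, so a five-membered ring closes, made of two nitrogens and three carbons. Along the way C6-N3 drops to a single bond and C1-C8 drops to a single bond. The formal charges on N3 and N4 are gone in the product as drawn, and the methyl and carbamate groups stay where they were.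

Now we need energies, and for that a convention: barriers are counted from the separated molecules; unless something else is named they are given in electronic energy, in the gas phase, at B3LYP-D3(BJ)/def2-SVP. The saddle point and the minima on both sides were optimised there, and every other level we write down is a single point on those structures.

How high is the barrier at the geometry's own level, and where does the product lie? For the climb we write a barrier of 0.5 kcal/mol in electronic energy above the separated molecules at B3LYP-D3(BJ)/def2-SVP in the gas phase. For the whole step the same treatment yields a reaction energy in electronic energy between the separate, relaxed molecules of the two sides at B3LYP-D3(BJ)/def2-SVP in the gas phase that comes to -51.7 kcal/mol.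

What do the other levels say about this one saddle point? We take them by name, beginning with the two that share a functional. In the next row of the board stands a barrier of 4.2 kcal/mol in electronic energy above the separated molecules at M06-2X/6-311+G(d,p)//B3LYP-D3(BJ)/def2-SVP in the gas phase. As for the shift, set against B3LYP-D3(BJ)/def2-SVP, M06-2X/6-311+G(d,p)//B3LYP-D3(BJ)/def2-SVP raises the barrier, counted from the separated molecules, by 3.7 kcal/mol, both in electronic energy in the gas phase. Beside it we note a reaction energy in electronic energy between the separate, relaxed molecules of the two sides at M06-2X/6-311+G(d,p)//B3LYP-D3(BJ)/def2-SVP in the gas phase that comes to -53.5 kcal/mol.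

Next, the same functional with the other basis set. Here the calculation finds a barrier of 6.0 kcal/mol in electronic energy above the separated molecules at M06-2X/def2-TZVP//B3LYP-D3(BJ)/def2-SVP in the gas phase. Set against B3LYP-D3(BJ)/def2-SVP, M06-2X/def2-TZVP//B3LYP-D3(BJ)/def2-SVP raises the barrier, counted from the separated molecules, by 5.5 kcal/mol, both in electronic energy in the gas phase. The step as a whole comes with a reaction energy in electronic energy between the separate, relaxed molecules of the two sides at M06-2X/def2-TZVP//B3LYP-D3(BJ)/def2-SVP in the gas phase that comes to -51.2 kcal/mol.

One row remains. Its entry for the climb is a barrier of 6.2 kcal/mol in electronic energy above the separated molecules at ωB97X-D/def2-TZVP//B3LYP-D3(BJ)/def2-SVP in the gas phase. For the two sides of the step we get a reaction energy in electronic energy between the separate, relaxed molecules of the two sides at ωB97X-D/def2-TZVP//B3LYP-D3(BJ)/def2-SVP in the gas phase that comes to -52.9 kcal/mol. And for the shift of this row, set against B3LYP-D3(BJ)/def2-SVP, ωB97X-D/def2-TZVP//B3LYP-D3(BJ)/def2-SVP raises the barrier, counted from the separated molecules, by 5.6 kcal/mol, both in electronic energy in the gas phase.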